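Take the step as drawn, `[CH:4]#[N+:6][O-:7].COc1ccc(C[C:9]#[CH:3])cc1>>COc1ccc(C[c:9]2[cH:4][n:6][o:7][cH:3]2)cc1`, and read off what sits on or next to the reacting atoms. The step drawn here, read from left to right, is a 1,3-dipolar cycloaddition of a nitrile oxide to an alkyne.

Start with the nitrile oxide, `[CH:4]#[N+:6][O-:7]`, a chain of three atoms: C4, N6 and O7. What does C4 carry? One hydrogen, and its triple bond to N6. N6 bears a formal positive charge, O7 bears a formal negative charge, and the two are joined by N6-O7.

Now the alkyne, `COc1ccc(C[C:9]#[CH:3])cc1`, where you find the triple bond between C9 and C3. C3 is the terminal carbon and carries one hydrogen. And C9? It carries a methylene group, and that methylene links it to a benzene ring with a methoxy group in the para position. The two ends of this triple bond therefore bear different groups: a hydrogen on C3, a carbon substituent on C9.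

Which bonds change? Two bonds form. C4-C9 is a new bond from the carbon of the nitrile oxide to the substituted alkyne carbon, and O7-C3 is a new bond from the oxygen to the terminal alkyne carbon. At the saddle point the reacting atoms form a ring of five atoms: C4, N6, O7, C3 and C9. C4-N6 and C9-C3 are triple bonds on the left, and on the right each is a bond of the new ring.

What do you have at the end? The product, `COc1ccc(C[c:9]2[cH:4][n:6][o:7][cH:3]2)cc1`, holds a new five-membered ring. Neither N6 nor O7 carries a formal charge now, C4 and C3 each keep their hydrogen, and C9 keeps the methylene with its methoxy-bearing benzene ring.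

Counted from the separated molecules: electronic energies, gas phase, geometries from B3LYP-D3(BJ)/def2-SVP throughout. -2.6 kcal/mol: by so much this step's barrier moves from M06-2X/def2-TZVP, 18.1 kcal/mol, to ωB97M-V/def2-TZVP, 15.5 kcal/mol. Among the 117 steps of its class computed alike the median move is -3.0 kcal/mol; between -3.8 kcal/mol and -1.5 kcal/mol lie eight of ten: this step lies inside that span. Add the class's median to a barrier at M06-2X/def2-TZVP: in eight of ten or more of these steps the sum lay within 1.5 kcal/mol of the barrier at ωB97M-V/def2-TZVP; on a next step of the class allow for as much. On this step itself 18.1 kcal/mol with the median added gives 15.1 kcal/mol, 0.4 kcal/mol from the 15.5 kcal/mol at ωB97M-V/def2-TZVP: within that allowance; taken as it is, the barrier at M06-2X/def2-TZVP misses that at ωB97M-V/def2-TZVP by 2.6 kcal/mol; this step is one of the 117 steps counted.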